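`COC(=O)[C:2]1=[CH:3][CH:6]=[CH:9][CH2:4][S:1]1`

What happens to the ring opening of this sulfur heterocycle when the methoxycarbonyl group on C2 is exchanged for a 4-bromophenyl group?

Let us begin with the drawings, before any energy. The first molecule is `COC(=O)[C:2]1=[CH:3][CH:6]=[CH:9][CH2:4][S:1]1`, and its ring has six atoms, one of them sulfur. The methoxycarbonyl group stands on C2, and C2 is bonded directly to S1. The second molecule, `Brc1ccc([C:2]2=[CH:3][CH:6]=[CH:9][CH2:4][S:1]2)cc1`, carries the 4-bromophenyl group in that same place, and nothing else differs.

Now read the reaction as drawn: `COC(=O)[C:2]1=[CH:3][CH:6]=[CH:9][CH2:4][S:1]1>>COC(=O)[C:2](/[CH:3]=[CH:6]\[CH:9]=[CH2:4])=[S:1]`. One bond breaks, S1-C4. S1-C2, C3-C6 and C4-C9 rise to double bonds, C2-C3 and C6-C9 drop to single bonds, and C4 becomes the methylene end of an open chain. The varied group therefore sits on neither end of the breaking bond. It stands next to S1, on the carbon that takes up the double bond to sulfur.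

The forecaster reasoned that C2 would be the place where the group would matter most. The forecaster reasoned that the ester group would pull electron density out of the developing carbon-sulfur double bond. It reasoned that this would stabilise the transition state more than the reactant. The forecaster thought the 4-bromophenyl group would change little along the path. The forecaster expected the methoxycarbonyl member to have the lower barrier, and it guessed a figure for the gap.

The setting, unless another is named: electronic energy, ωB97M-V/def2-TZVP//B3LYP-D3(BJ)/def2-SVP, the gas phase; a barrier is measured from the reactant at its lowest located minimum. On the order of the two barriers, the blind forecast that the methoxycarbonyl member would have the lower barrier does not hold: the barrier in electronic energy above the reactant at its lowest located minimum at ωB97M-V/def2-TZVP//B3LYP-D3(BJ)/def2-SVP in the gas phase for the 4-bromophenyl member, 33.1 kcal/mol, is lower than that for the methoxycarbonyl member, 35.8 kcal/mol. The blind forecast of 2.0 kcal/mol for the gap by which the methoxycarbonyl member would lie below the other, both barriers taken in electronic energy above the reactant at its lowest located minimum at ωB97M-V/def2-TZVP//B3LYP-D3(BJ)/def2-SVP in the gas phase, came out 4.7 kcal/mol too large.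

In the calculation, the barrier in electronic energy above the reactant at its lowest located minimum at ωB97M-V/def2-TZVP//B3LYP-D3(BJ)/def2-SVP in the gas phase of the 4-bromophenyl member lies 2.7 kcal/mol below that of the methoxycarbonyl member. For a second reading, the barrier in electronic energy above the reactant at its lowest located minimum at B3LYP-D3(BJ)/def2-SVP in the gas phase for the 4-bromophenyl member, 25.7 kcal/mol, is lower than that for the methoxycarbonyl member, 28.5 kcal/mol.

Next, let us go to the transition state of each member and ask the same questions of both. The charges are IAO charges and the bond orders are of Wiberg's kind, in the IAO basis, at B3LYP-D3(BJ)/def2-SVP. The transition state is late in both members.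

Start with the breaking bond, the one that has S1 at one end. S1-C4 at the transition state of the 4-bromophenyl member, 2.60 Å, is shorter than that bond at the transition state of the methoxycarbonyl member, 2.64 Å. Then take the two atoms that this bond joins, one at a time, beginning at the end away from the varied group. At C4, the charge on C4 at the transition state of the methoxycarbonyl member, -0.21 e, and that at the transition state of the 4-bromophenyl member, -0.20 e, are about the same. At S1, the atom bonded to C2, the charge on S1 at the transition state of the 4-bromophenyl member, -0.05 e, is more negative than that at the transition state of the methoxycarbonyl member, -0.01 e.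

Now look at where the step ends, the open chains `C=C/C=C\C(=S)C(=O)OC` and `C=C/C=C\C(=S)c1ccc(Br)cc1`. The reaction energy in electronic energy between the reactant and the product, each at its lowest located minimum at ωB97M-V/def2-TZVP//B3LYP-D3(BJ)/def2-SVP in the gas phase for the methoxycarbonyl member, 25.3 kcal/mol, is higher than that for the 4-bromophenyl member, 19.3 kcal/mol.

Does the charge on S1 at the transition state go along with the barrier in this pair?

In this pair the lower barrier in electronic energy above the reactant at its lowest located minimum at ωB97M-V/def2-TZVP//B3LYP-D3(BJ)/def2-SVP in the gas phase goes with the more negative charge on S1 at the transition state.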